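`COC(=O)[C@@:7]12[C@@](C)([N+](=O)[O-])C[C@@H:1]([CH:3]=[CH:6]1)[O:5][C:8]2=O`

Student: How does this bicyclic adduct give up its carbon dioxide, bond by bond?

Tutor: Let us read the structures before any number. The bonds that have to break are C7-C8 and C1-O5, in the step drawn as `COC(=O)[C@@:7]12[C@@](C)([N+](=O)[O-])C[C@@H:1]([CH:3]=[CH:6]1)[O:5][C:8]2=O>>COC(=O)[C:7]1=[CH:6][CH:3]=[CH:1]C[C@]1(C)[N+](=O)[O-].O=[C:8]=[O:5]`. The step drawn here, read from left to right, is a retro-Diels-Alder loss of carbon dioxide from the bicyclic adduct of a 2-pyrone and an alkene.

C7 and C1 are the bridgeheads of the reactant. One bridge runs through C6 and C3, with a double bond between them. Another runs through C8 and O5, and C8 also carries a doubly bound oxygen. The remaining bridge holds a methylene carbon and the carbon bearing the methyl and nitro groups, and C7 carries the ester group.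

Cut C7-C8 and C1-O5, and the bridge through C8 and O5 leaves as `O=[C:8]=[O:5]`, so O5-C8 rises to a double bond. In the remaining ring, C7-C6 rises to a double bond, C3-C1 rises to a double bond and C6-C3 drops to a single bond, which gives `COC(=O)C1=CC=CC[C@]1(C)[N+](=O)[O-]`.

The drawing settles which atoms end up where. How high the path goes and how the two breaking bonds share out the change stay open, so we walk along the path from the reactant end.

For everything that comes, the level is B3LYP-D3(BJ)/def2-SVP in the gas phase and the energies are given in electronic energy, unless something else is named; a barrier is counted from the minimum at the reactant end of the path. In the same way, the bond orders are of Wiberg's kind, in the IAO basis and the charges are IAO charges.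

Take C7-C8 and C1-O5 as the bonds to watch along the path: at 24% of the stretch of the path in which the bonds change the electronic energy at B3LYP-D3(BJ)/def2-SVP in the gas phase is 19.3 kcal/mol above the minimum at the reactant end of the path, with C7-C8 at 1.65 Å (bond order 0.80), C1-O5 at 1.87 Å (0.62).

Where does the transition state lie? The transition state comes at 49% of the stretch of the path in which the bonds change. How high is it? The calculation gives a barrier in electronic energy above the minimum at the reactant end of the path at B3LYP-D3(BJ)/def2-SVP in the gas phase that comes to 27.7 kcal/mol. Beside it stands a barrier in electronic energy above the minimum at the reactant end of the path at ωB97M-V/def2-TZVP//B3LYP-D3(BJ)/def2-SVP in the gas phase that comes to 34.8 kcal/mol. The path has a single stage.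

How far have the bonds come at that point? Judged by how far the bond changes have come at the transition state, 54% on average (under 40% early, over 60% late), the transition state is central; the per cent of the stretch says where it lies on the way, which is another measure.

Do C7-C8 and C1-O5 break together or one after the other? Along the path C1-O5 changes before C7-C8. At which points of the stretch does each bond reach the middle of its change? C1-O5 reaches half of its change at 38% of the stretch of the path in which the bonds change, and C7-C8 reaches half of its change at 55% of that stretch. Which of the two has come further at the transition state? At the transition state, C7-C8 is less advanced than C1-O5.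

Now look again at C7-C8 and C1-O5: at 74% of the stretch of the path in which the bonds change the electronic energy at B3LYP-D3(BJ)/def2-SVP in the gas phase is 19.0 kcal/mol above the minimum at the reactant end of the path, with C7-C8 at 2.15 Å (bond order 0.22), C1-O5 at 2.30 Å (0.08). The point at 74% of that stretch is not the path's end: its energy stands 34.6 kcal/mol above the minimum at the product end of the path. The whole step has a reaction energy in electronic energy between the minima at the two ends of the path at B3LYP-D3(BJ)/def2-SVP in the gas phase that comes to -15.6 kcal/mol.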